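What has to happen to the bonds in `C[N@@+:7]1(NN)[CH-:6][C@@H:8]1O>>C[N:7](NN)/[CH:6]=[CH:8]\O`, and what do two kinds of calculation give for its barrier?

Start with the bonds: N7-C8 has to break, and C6-C8 rises to a double bond. A class here gathers steps in which the same bonds change; in this step a carbon-nitrogen bond breaks and a carbon-carbon single bond becomes a double bond; its fellow members are steps that start from one molecule, from a public data set, recomputed here. In the steps of one class the same bonds change and the same ones share an atom; the members have at most 10 non-hydrogen atoms.

The reactant is a neutral molecule with two formal charges, and its core is a three-membered ring of one nitrogen and two carbons: N7, C6 and C8. N7 carries the plus charge, and outside the ring it bears a methyl group and a chain of two nitrogens that ends in an amino group. C6 carries the minus charge and one hydrogen. C8 bears a hydroxyl group and one hydrogen. N7 and C8 are both stereocentres as drawn. The bond that breaks joins the positive nitrogen to the carbon with the hydroxyl group, and C6 is bonded to both of these atoms. In the product the ring is open and the formal charges are gone: N7 is a neutral amine nitrogen with three single bonds, and the new double bond between C6 and C8 is drawn with N7 and the hydroxyl group on the same side.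

Both barriers are electronic energies in the gas phase, counted from the minimum at the reactant end of the path, on geometries from B3LYP-D3(BJ)/def2-SVP. This step's barrier reads 8.7 kcal/mol at B3LYP/def2-SVP and 9.2 kcal/mol at B3LYP-D3(BJ)/def2-SVP, a move by +0.5 kcal/mol. The class's own record, 87 steps computed alike: a median move of +0.2 kcal/mol, eight of ten from -0.1 kcal/mol to +0.5 kcal/mol: this step lies at the upper edge of that span. The class's median move is small, +0.2 kcal/mol, so it is the allowance that counts; the barrier at B3LYP-D3(BJ)/def2-SVP of a next step computed alike is estimated by its barrier at B3LYP/def2-SVP with the class's median added, give or take 0.3 kcal/mol: the sum lay that near in eight of ten or more of the steps counted. With nothing added this step's barriers at B3LYP/def2-SVP and at B3LYP-D3(BJ)/def2-SVP lie 0.5 kcal/mol apart; with the median added the sum reads 8.9 kcal/mol and misses by 0.3 kcal/mol: within the allowance. This step belongs to the 87 steps counted.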